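`C[S:5]C(F)(F)F.C[C:1](=[O:9])[O:8][OH:3]`

Sulfur S5 carries two groups, a methyl group and a trifluoromethyl group, and the other molecule is peracetic acid, where C1 bears a methyl group, a doubly bonded O9 and a singly bonded O8, with O8 joined on to O3 and O3 carrying H3. The reaction as drawn is `C[S:5]C(F)(F)F.C[C:1](=[O:9])[O:8][OH:3]>>C[S@@:5](C(F)(F)F)=[O:3].C[C:1]([OH:9])=[O:8]`. The step drawn here, read from left to right, is an oxidation of a sulfide or thiophene at sulfur by a peracid.

Take the sulfide end. On the left of the arrow, S5 has two carbon neighbours and no oxygen at all. The carbon of the trifluoromethyl group holds three fluorines and no hydrogen, and the methyl carbon on the other side of S5 holds three hydrogens. Both groups stay on S5 from one side of the arrow to the other, and their bonds to sulfur are untouched.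

Now the peracid end. Reading along its chain gives O9, C1, O8, O3 and H3, and O3-O8 is the one link between two oxygens in either starting molecule. S5-O3 forms and O3-O8 breaks, which hands O3 from the peracid over to sulfur. Within the peracid, O3-H3 breaks and H3-O9 forms, which moves H3 from O3 over to O9. C1 keeps its three neighbours, but its bonds to them change: O8-C1 rises to a double bond and C1-O9 drops to a single bond. Two bonds form, two break, and a further two change order, all in the same step.

On the right of the arrow stand the two products. One is the sulfoxide, with S5 now holding the methyl group, the trifluoromethyl group and O3, and drawn as a stereocentre. The other is acetic acid, in which O8 is the carbonyl oxygen and O9 the hydroxyl oxygen carrying H3. The methyl group on C1 comes through unchanged. All of these changes fall on six atoms: S5, O3, O8, C1, O9 and H3.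

At B3LYP-D3(BJ)/def2-SVP in the gas phase: electronic energies, counted from the complex of the two partners; a bond's progress is the share made of its change in Wiberg bond order between the path's two ends. 20.9 kcal/mol up to the saddle point, -33.9 kcal/mol from end to end of the path. The saddle point in numbers: S5-O3 2.02 Å (bond order 0.52), H3-O9 1.54 Å (bond order 0.20), O3-H3 1.03 Å (bond order 0.66) and O3-O8 1.91 Å (bond order 0.44). 34%: so far, on the mean, the four forming and breaking bonds have come at the saddle point; over 74 steps of the class, computed alike, the median is 26%, and the middle eight tenths run from 22% to 32%: this step lies over the upper end of that span. Halved at the median of their reaction energies, -41.7 kcal/mol, these steps show a median of 24% at the saddle points of the more downhill half and of 28% in the other half: in this class the bonds have come less far at the saddle points of the more downhill steps; this step is of the less downhill half. Over 116 classes computed alike the classes' saddle points lie at a median of 27% in the most downhill third of the classes, by their median reaction energies (-107.7 kcal/mol to -31.9 kcal/mol), of 40% in the middle third and of 51% in the third at the uphill end (-6.0 kcal/mol to +37.8 kcal/mol); this step's class, at -41.7 kcal/mol, stands in the first third; for related steps textbooks know this direction, the more downhill the earlier the saddle point, as the Hammond postulate. On a next step of this step's class allow for 6 points to either side of the class's median: eight of ten or more of its steps lie within that; less far the more downhill that next step is. The def2-SVP basis is too small for the bonds of oxidised sulfur. For steps of this kind the more reliable ωB97M-V/def2-TZVP puts the reaction energy about 10 kcal/mol lower than B3LYP-D3(BJ)/def2-SVP does, which would make it about -44 kcal/mol for this step. At ωB97M-V/def2-TZVP the median reaction energy for this step's class would be about -52 kcal/mol in place of -41.7 kcal/mol.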